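The question: what does one exchanged group do to the barrier and the transition state when a terminal triple bond takes up `CSO`?

The single change sits on the carbon that bears two methyl groups. In the 1,3-dioxolan-2-yl member, `C#CC(C)(C)C1OCCO1`, that carbon carries a five-membered ring with two oxygens; in the 3-chlorophenyl member, `C#CC(C)(C)c1cccc(Cl)c1`, it carries a benzene ring with one chlorine. The two reactions are drawn as `CC(C)(C1OCCO1)[C:8]#[CH:5].C[S:2][OH:1]>>CC(C)(C1OCCO1)/[CH:8]=[CH:5]/[S@:2](C)=[O:1]` and `CC(C)(c1cccc(Cl)c1)[C:8]#[CH:5].C[S:2][OH:1]>>CC(C)(c1cccc(Cl)c1)/[CH:8]=[CH:5]/[S@:2](C)=[O:1]`.

Read from the drawings, three bonds change in the same step: C8-H1 forms, C5-S2 forms and O1-H1 breaks. H1 thus passes from oxygen to C8, while sulfur attaches to C5. The carbon with the two methyl groups is bonded to C8 and keeps all its bonds. The exchanged group stands on that carbon, two bonds from C8, and on no atom that gains or loses a bond.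

This leaves four questions. How high is each barrier? How do the two bonds to H1 stand at each transition state? Where is C5-S2 at that point? Where does each step end?

Unless the sentence names something else, read every energy as electronic energy at ωB97M-V/def2-TZVP on geometries from B3LYP-D3(BJ)/def2-SVP in the gas phase and every barrier as measured from the separated molecules. For the barrier, from the 3-chlorophenyl member to the 1,3-dioxolan-2-yl member the barrier in electronic energy above the separated molecules at ωB97M-V/def2-TZVP//B3LYP-D3(BJ)/def2-SVP in the gas phase goes down by 1.4 kcal/mol, from 14.7 kcal/mol to 13.3 kcal/mol.

Now the transition states, where the bond orders are of Wiberg's kind, in the IAO basis, at B3LYP-D3(BJ)/def2-SVP. C8 is the reacting atom bonded to the carbon that bears the group. The pair to ask about next is therefore C8-H1 and O1-H1, the two bonds that share H1. How do they stand against each other in each member? In the calculation, at the transition state of the 3-chlorophenyl member, O1-H1 and C8-H1 are about equally far along. Turning to the other member, O1-H1 and C8-H1 are about equally far along at the transition state of the 1,3-dioxolan-2-yl member.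

C5-S2 is the remaining bond, on the terminal carbon. Setting the two saddle points side by side with this bond included, the two members are about the same in the C8-H1 distance, the C5-S2 distance, the O1-H1 distance, the mean share of their change in bond order that the three forming and breaking bonds have made and the synchronicity, all at the transition state.

Each step ends in a product with a carbon-carbon double bond and sulfur bearing methyl and oxygen, as in `C[S@](=O)/C=C/C(C)(C)C1OCCO1`. At this end of the path, the reaction energy in electronic energy between the separate, relaxed molecules of the two sides at ωB97M-V/def2-TZVP//B3LYP-D3(BJ)/def2-SVP in the gas phase for the 3-chlorophenyl member, -31.3 kcal/mol, and that for the 1,3-dioxolan-2-yl member, -31.9 kcal/mol, are about the same.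

A second look at the two barriers closes the answer: the barrier in electronic energy above the separated molecules at B3LYP-D3(BJ)/def2-SVP in the gas phase for the 3-chlorophenyl member, 8.5 kcal/mol, is higher than that for the 1,3-dioxolan-2-yl member, 6.3 kcal/mol.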